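A: The forecaster could see the structures, the bonds that change, the level and the medium, and it could see no number of the calculation.

B: Then start from the drawing.

A: The step as drawn is `N[N:2](N)[CH2:3][CH:4](N)[OH:9]>>N[N:2](N)[CH:4](N)[CH2:3][OH:9]`.

B: What can anyone read off that?

A: In the reactant C3 carries N2, which bears two further nitrogens, and C4 carries O9 and an amino group. In the product N2 sits on C4 and O9 sits on C3, and the amino group stays on C4. C4-N2 forms, C3-O9 forms, C4-O9 breaks and C3-N2 breaks. Two bonds form and two break, while the bond between the two carbons stays in place.

B: How did the forecaster picture that exchange?

A: The forecaster pictured N2 and O9 bridging the two carbons at once in a ring of four atoms. It reasoned that this arrangement would tax the bonding at both carbons.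

B: Was anything meant to ease it?

A: The forecaster judged the hydroxyl oxygen a poor bridging atom. It expected the amino group on C4 to help by donating some electron density to a partially cationic C4, and it concluded that nothing in the molecule would give strong stabilization. The forecaster inferred its barrier from those costs.

B: And the position of the transition state?

A: The forecaster reasoned that the same kinds of bonds would stand on both sides, and that the exchange should be close to thermoneutral. Such an exchange should have a central transition state, with both migrating atoms bridged.

B: What about the two forming bonds?

A: It expected C3-O9 to be well stretched. It expected C4-N2 to be slightly longer because nitrogen would be the larger atom.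

B: Now the calculation. How high is the climb?

A: Barriers are counted from the minimum at the reactant end of the path; unless something else is named they are given in electronic energy, in the gas phase, at M06-2X/def2-TZVP//B3LYP-D3(BJ)/def2-SVP. The calculation gives a 95.1 kcal/mol barrier in electronic energy above the minimum at the reactant end of the path at M06-2X/def2-TZVP//B3LYP-D3(BJ)/def2-SVP in the gas phase. The blind forecast of 52.0 kcal/mol for the barrier in electronic energy above the minimum at the reactant end of the path at M06-2X/def2-TZVP//B3LYP-D3(BJ)/def2-SVP in the gas phase was 43.1 kcal/mol too low.

B: And the balance of the whole step?

A: The computed balance is a -0.7 kcal/mol reaction energy in electronic energy between the minima at the two ends of the path at M06-2X/def2-TZVP//B3LYP-D3(BJ)/def2-SVP in the gas phase.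

B: Take the new bond to nitrogen.

A: The optimised structure has a C4-N2 distance of 1.47 Å at the product end of the path, set beside a C4-N2 distance of 2.52 Å at the transition state. The forecast of 2.05 Å for C4-N2 was 0.47 Å too short.

B: And the new bond to oxygen?

A: Here the geometry offers a C3-O9 distance of 1.41 Å at the product end of the path, with a C3-O9 distance of 1.84 Å at the transition state to compare. The forecast of 1.95 Å for C3-O9 was 0.11 Å too long, which counts as a hit.

B: What of the two bonds that break?

A: They begin from a C4-O9 distance of 1.41 Å at the reactant end of the path and a C3-N2 distance of 1.46 Å. Beside these stand a C4-O9 distance of 2.11 Å at the transition state and a C3-N2 distance of 2.09 Å.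

B: Where does O9 sit between its two carbons?

A: C4-O9 at the transition state, 2.11 Å, is longer than C3-O9, 1.84 Å.

B: And the bonding and the charges at that point?

A: Bond orders are Wiberg bond orders in the IAO basis and charges are IAO charges, at B3LYP-D3(BJ)/def2-SVP. The new bonds appear as C4-N2 with a bond order of 0.14 at the transition state and C3-O9 with a bond order of 0.46. The old ones appear as C4-O9 with a bond order of 0.24 and C3-N2 with a bond order of 0.34. The oxygen has -0.55 e on O9 at the reactant end of the path and then -0.67 e on O9 at the transition state. The nitrogen has -0.09 e on N2 at the reactant end of the path and then -0.33 e on N2 at the transition state.

B: How far has each bond come?

A: C4-N2 stands at 12% of its change in bond order, and C3-O9 stands at 44% of its change in bond order. C4-O9 stands at 77% of its change in bond order, and C3-N2 stands at 66% of its change in bond order.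

B: Can the two new bonds be ranked?

A: C3-O9 is further along than C4-N2 at the transition state.

B: And the path as a whole?

A: The path has a single stage. The four forming and breaking bonds have made 50% of their change in bond order on average at the transition state, with a synchronicity of 0.71 at the transition state. The blind forecast that the transition state would be central holds: the transition state is central.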